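In `CC(=O)OC[C:1](=[O:2])[Si:8](C)(C)C>>CC(=O)OC[C:1][O:2][Si:8](C)(C)C`, the bond to be made is Si8-O2 and the bond to be broken is Si8-C1. As drawn, from left to right, this step is a 1,2-shift of silicon from carbon to oxygen in an acylsilane. The reactant and the product are isomers, both drawn as neutral molecules. On the left, C1 is a carbonyl carbon with three neighbours: O2, joined by a double bond; Si8, joined by a single bond; and a methylene carbon. Si8 bears three methyl groups besides C1. The methylene carbon carries two hydrogens and is bonded to the single-bonded oxygen of an acetate ester, whose own carbonyl carbon bears a methyl group. On the right, the molecule is a carbene: C1 is drawn with two neighbours, the methylene carbon and O2, and it has no hydrogen. C1-O2 drops to a single bond. O2 is a two-coordinate oxygen that links C1 to Si8, and the four neighbours of the silicon are O2 and the carbons of its three methyl groups. The comparison is of electronic energies in the gas phase; each reaction energy is taken between the reactant and the product, each at its lowest located minimum; the two levels differ in how the energy is computed, not in the structures: the geometries are those of B3LYP-D3(BJ)/def2-SVP. From B3LYP/def2-SVP to B3LYP-D3(BJ)/def2-SVP this step's reaction energy goes from 25.9 kcal/mol to 29.7 kcal/mol, a shift of +3.8 kcal/mol. In this class, with 105 steps counted, the median shift is +1.8 kcal/mol, with eight of ten between +0.9 kcal/mol and +2.8 kcal/mol; this step, one of those counted, lies over that span. For a further step of this class, add 1.8 kcal/mol to the value at B3LYP/def2-SVP, and the result estimates that step's reaction energy at B3LYP-D3(BJ)/def2-SVP, give or take 1.0 kcal/mol, as far as that span reaches from the median; what the margin covers is the shift's spread among the counted steps, not the error of either level. For this step the rule yields 25.9 kcal/mol plus 1.8 kcal/mol, that is 27.7 kcal/mol, where B3LYP-D3(BJ)/def2-SVP gives 29.7 kcal/mol, a gap of 2.0 kcal/mol, outside the margin.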